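Student: In `F[C:9]([CH:1]=[CH2:3])=[CH2:8].O=[N+]([O-])/[CH:4]=[CH:7]/C(F)(F)F>>O=[N+]([O-])[C@H:4]1[CH2:3][CH:1]=[C:9](F)[CH2:8][C@@H:7]1C(F)(F)F`, which bonds change, where does the transition state lie and how high is the barrier?

Tutor: Start with the bonds. C3-C4 and C8-C7 are the two new bonds, and they close a ring of six atoms. C4-C7 drops to a single bond, as do C3-C1 and C9-C8, while C1-C9 rises to a double bond. As drawn, from left to right, this step is a Diels-Alder reaction. Partner A is `[CH2:3]=[CH:1][C:9](=[CH2:8])F`, which bears C1, C3, C8 and C9, and partner B is `O=[N+]([O-])/[CH:4]=[CH:7]/C(F)(F)F`, which bears C4 and C7.

Now look at what sits on the reacting atoms. Fluorine stands on C9, the nitro group on C4 and the trifluoromethyl group on C7, while C3 and C8 are bare methylene ends. The two new bonds therefore join quite different carbons. Do they reach the same length at the saddle point, and how far has each come? The transition state is endo. The optimised structure has 2.42 Å for C3-C4 and 2.19 Å for C8-C7 at the transition state. For scale, take C3-C4 measuring 1.53 Å at the product end of the path and C8-C7 measuring 1.54 Å.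

Lengths are one measure of progress, and bond orders are another. The bond orders are of Wiberg's kind, in the IAO basis and the charges are IAO charges, at B3LYP-D3(BJ)/def2-SVP. The bond order of C3-C4 at the transition state, 0.24, is smaller than that of C8-C7, 0.38. Among the bonds already present, the same structure has C4-C7 with a bond order of 1.47 at the transition state and C1-C9 with a bond order of 1.28. The two forming bonds have made 30% of their change in bond order on average. Where does that place the step between reactants and product, and does the path pause at an intermediate? This is an early transition state, and the path runs in one stage.

Does charge run from partner A to partner B, or the other way? In the calculation, partner A has given up 0.20 e of charge at the transition state, and partner B has taken up 0.20 e of charge at the transition state.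

Now the energies. Unless something else is named, an energy here is an electronic energy at B3LYP-D3(BJ)/def2-TZVP on geometries from B3LYP-D3(BJ)/def2-SVP in the gas phase and a barrier is counted from the separated molecules. What does it cost to bend each partner into shape? The electronic distortion energy of partner B at B3LYP-D3(BJ)/def2-SVP in the gas phase, 11.5 kcal/mol, is smaller than that of partner A, 16.5 kcal/mol. Against that cost stands an electronic interaction energy of -22.6 kcal/mol between the two distorted partners at the transition state at B3LYP-D3(BJ)/def2-SVP in the gas phase.

How high is the barrier, then? The calculation gives a barrier that comes to 10.7 kcal/mol in electronic energy above the separated molecules at B3LYP-D3(BJ)/def2-TZVP//B3LYP-D3(BJ)/def2-SVP in the gas phase.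

And where does the step end? It closes with a -44.5 kcal/mol reaction energy in electronic energy between the separate, relaxed molecules of the two sides at B3LYP-D3(BJ)/def2-TZVP//B3LYP-D3(BJ)/def2-SVP in the gas phase. This step's reaction energy is better taken from ωB97M-V/def2-TZVP, which on the same geometries gives -54.2 kcal/mol.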